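A: Look at the groups in `CO/[CH:1]=[CH:5]/[C:6](F)=[CH:2]\[CH3:9]>>CO[CH2:1]/[CH:5]=[C:6](/F)[CH:2]=[CH2:9]`. The methoxy group sits on C1, which is double-bonded to C5. The fluorine sits on C6, and C9 is a methyl carbon that carries H9.

B: Which bonds must change between the two drawings?

A: The H9-C9 bond breaks and the H9-C1 bond forms. C9-C2 rises to a double bond, and C6-C5 rises to a double bond too. C2-C6 drops to a single bond, and C5-C1 drops to a single bond as well.

A: As drawn, from left to right, this step is a [1,5]-sigmatropic hydrogen shift.

B: Which end should lie lower in energy?

A: The forecaster reasoned that the reactant would be the more stable isomer. It expected the oxygen lone pair to conjugate with the diene from its double-bond carbon. Losing that conjugation should cost energy, and creating a terminal alkene should cost more.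

B: And what would one expect for the climb?

A: The forecaster judged the shift to be a concerted but demanding process. It assumed that the methoxy group and the fluorine would polarize the system slightly and leave its pericyclic character unchanged. An uphill product should shift the transition state later and raise the barrier a little.

B: Then let us put numbers on it. What is the convention?

A: For everything below, energies are given in electronic energy at ωB97M-V/def2-TZVP//B3LYP-D3(BJ)/def2-SVP in the gas phase and a barrier is counted from the reactant at its lowest located minimum, unless something else is named.

B: How high is the saddle point?

A: The calculation gives a 44.5 kcal/mol barrier at ωB97M-V/def2-TZVP//B3LYP-D3(BJ)/def2-SVP in the gas phase, in electronic energy, above the reactant at its lowest located minimum. On the height of the climb: the blind forecast of 36.0 kcal/mol for the barrier in electronic energy above the reactant at its lowest located minimum at ωB97M-V/def2-TZVP//B3LYP-D3(BJ)/def2-SVP in the gas phase proved 8.5 kcal/mol too low.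

B: What do other levels give on the same structures?

A: On the geometries optimised at B3LYP-D3(BJ)/def2-SVP, the saddle point's and those of the minima on both sides, the barrier in electronic energy above the reactant at its lowest located minimum in the gas phase comes to 41.7 kcal/mol at B3LYP-D3(BJ)/def2-SVP, 42.8 kcal/mol at B3LYP-D3(BJ)/6-31G(d), 44.8 kcal/mol at M06-2X/def2-TZVP, 43.5 kcal/mol at ωB97X-D/def2-SVP and 44.5 kcal/mol at ωB97M-V/def2-TZVP.

B: Take the same functional with the other basis.

A: From B3LYP-D3(BJ)/def2-SVP to B3LYP-D3(BJ)/6-31G(d)//B3LYP-D3(BJ)/def2-SVP the barrier, counted from the reactant at its lowest located minimum, rises by 1.1 kcal/mol; both barriers are in electronic energy in the gas phase.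

B: And the two other functionals against that starting point?

A: From B3LYP-D3(BJ)/def2-SVP to M06-2X/def2-TZVP//B3LYP-D3(BJ)/def2-SVP the barrier, counted from the reactant at its lowest located minimum, rises by 3.1 kcal/mol; both barriers are in electronic energy in the gas phase. Next, from B3LYP-D3(BJ)/def2-SVP to ωB97X-D/def2-SVP//B3LYP-D3(BJ)/def2-SVP the barrier, counted from the reactant at its lowest located minimum, rises by 1.8 kcal/mol; both barriers are in electronic energy in the gas phase.

B: What about a continuum solvent?

A: At B3LYP-D3(BJ)/def2-SVP, in electronic energy, a conductor-like polarizable continuum model of acetonitrile in place of the gas phase moves the barrier, counted from the reactant at its lowest located minimum, by 0.1 kcal/mol: the two values count as about the same. Next comes the second model: at B3LYP-D3(BJ)/def2-SVP, in electronic energy, the SMD (solvation model based on density) continuum model of acetonitrile in place of the gas phase moves the barrier, counted from the reactant at its lowest located minimum, by 0.1 kcal/mol: the two values count as about the same.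

B: And the other solvent?

A: At B3LYP-D3(BJ)/def2-SVP, in electronic energy, a conductor-like polarizable continuum model of toluene in place of the gas phase moves the barrier, counted from the reactant at its lowest located minimum, by 0.0 kcal/mol: the two values count as about the same. The second model again: at B3LYP-D3(BJ)/def2-SVP, in electronic energy, the SMD (solvation model based on density) continuum model of toluene in place of the gas phase moves the barrier, counted from the reactant at its lowest located minimum, by 0.2 kcal/mol: the two values count as about the same.

B: Where does the step lead?

A: The step has an 8.4 kcal/mol reaction energy at ωB97M-V/def2-TZVP//B3LYP-D3(BJ)/def2-SVP in the gas phase, in electronic energy, between the reactant and the product, each at its lowest located minimum. The blind forecast of 6.0 kcal/mol for the reaction energy in electronic energy between the reactant and the product, each at its lowest located minimum at ωB97M-V/def2-TZVP//B3LYP-D3(BJ)/def2-SVP in the gas phase proved 2.4 kcal/mol too low. The path shows an 8.1 kcal/mol reaction energy at ωB97M-V/def2-TZVP//B3LYP-D3(BJ)/def2-SVP in the gas phase, in electronic energy, between the minima at the two ends of the path. It also shows a 9.8 kcal/mol reaction energy at B3LYP-D3(BJ)/def2-SVP in the gas phase, in electronic energy, between the minima at the two ends of the path.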